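`F[C:8]F.O=C[C:5](Cl)=[CH2:3]`

Two fluorine atoms sit on C8, and a chlorine atom and a formyl group sit on C5, in the reaction as drawn: `F[C:8]F.O=C[C:5](Cl)=[CH2:3]>>O=C[C@:5]1(Cl)[C:8](F)(F)[CH2:3]1`. As drawn, from left to right, this step is an addition of a singlet carbene to an alkene (cyclopropanation).

Which molecules stand on each side? On the left stand difluorocarbene, `F[C]F`, and the chlorinated aldehyde `[CH2:3]=[C:5](Cl)C=O`, whose carbon-carbon double bond C3-C5 ends in a methylene group at C3. On the right stands one molecule, the cyclopropane `O=C[C@@]1(Cl)CC1(F)F`.

Which bonds are new on the product side? Two bonds form, C8-C3 and C8-C5, each running from the carbene carbon to one end of the alkene. C8 has two bonds in the carbene and four in the cyclopropane.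

What is gone? C3-C5 drops to a single bond, and the drawing shows no bond that breaks.

What does the product's drawing add at C5? There C5 bears four different groups and is drawn with one configuration, as a stereocentre.

The class is one in which two molecules become one; both reaction energies are differences between the separate, relaxed molecules of the two sides, product side less reactant side; a single level serves throughout, B3LYP-D3(BJ)/def2-SVP in the gas phase, for geometries and harmonic frequencies too.

This step has an electronic reaction energy of -50.4 kcal/mol; with zero-point energy it stands at -46.6 kcal/mol: a correction of +3.8 kcal/mol.

The correction is a change in zero-point energy, the energy that every vibration keeps even at absolute zero: one molecule made from two has more vibrations than the two had together.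

Over 22,029 computed steps of every class in which two molecules become one (up to 28 non-hydrogen atoms), around a median of +4.5 kcal/mol, four in five of the corrections lie from +3.4 kcal/mol to +5.6 kcal/mol; for a step whose class is not counted, that gives: electronic reaction energy plus 4.5 kcal/mol, margin 1.1 kcal/mol. That count is mostly of cycloadditions, though, and a whole class of any kind can lie outside its margin.

For the 134 steps counted in this class alone the correction has a median of +4.0 kcal/mol and spans +3.6 kcal/mol to +4.3 kcal/mol in four cases of five; this step lies inside that range.

With the class known, add 4.0 kcal/mol to a further step's electronic reaction energy to get the one with zero-point energy, with a margin of 0.4 kcal/mol, as far as that range reaches from the median; what the margin covers is the correction's spread, not the error of a reaction energy.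

This step by the coarser rule: -45.9 kcal/mol, against -46.6 kcal/mol from the calculation, a gap of 0.7 kcal/mol, inside that rule's margin of 1.1 kcal/mol.

With the class's median instead, -50.4 kcal/mol plus 4.0 kcal/mol makes -46.4 kcal/mol, 0.2 kcal/mol away from the computed -46.6 kcal/mol, inside the class's margin of 0.4 kcal/mol; on this step the class's rule is the closer of the two.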